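Notes for later, starting from the drawing and which groups sit where: `FC(F)[C:8]#[N+:3][S-:9].C[C:5]1=[CH:7]CCCC1=O>>C[C@@:5]12C(=O)CCC[C@@H:7]1[S:9][N:3]=[C:8]2C(F)F`. C8 carries a difluoromethyl group. C5 carries a methyl group and is bonded to the ketone carbon, while C7 carries one hydrogen and has a ring methylene next door. Partner A is `FC(F)[C:8]#[N+:3][S-:9]`, which bears N3, C8 and S9, and partner B is `C[C:5]1=[CH:7]CCCC1=O`, which bears C5 and C7. The step drawn here, read from left to right, is a 1,3-dipolar cycloaddition of a nitrile sulfide to an alkene.

What has to change, going by the drawing alone? C8-C5 and S9-C7 are the new bonds. C8-N3 drops to a double bond, and C5-C7 drops to a single bond. The atoms S9, N3, C8, C5 and C7 end up in one new ring, fused to the old one.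

What can one say before any computing? The forecaster expected S9-C7 to be further along than C8-C5 at the transition state because it pictured C7 as electron-poor and sulfur as the end with the larger nucleophilic coefficient. The forecaster thought the methyl on C5 should hold back the approach of C8. The forecaster expected S9-C7 to be the longer contact in ångströms because it reasoned that sulfur is large. For the barrier, the forecaster reasoned that a trisubstituted alkene and a new quaternary centre should raise it and that the enone should help.

Now the saddle point. The optimised structure has lengths of 2.28 Å for C8-C5 and 2.63 Å for S9-C7 at the transition state. The forecast of 2.35 Å for C8-C5 was 0.07 Å too long, which counts as a hit. The forecast of 2.45 Å for S9-C7 was 0.18 Å too short. For scale, the path finishes with C8-C5 at 1.54 Å at the product end of the path and S9-C7 at 1.87 Å.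

How far has each bond come? One convention to note: the bond orders are of Wiberg's kind, in the IAO basis and the charges are IAO charges, at B3LYP-D3(BJ)/def2-SVP. The two new contacts show a C8-C5 bond order of 0.26 at the transition state and an S9-C7 bond order of 0.31. C8-C5 stands at 27% of its change in bond order, and S9-C7 stands at 33% of its change in bond order. The blind forecast that S9-C7 would be further along than C8-C5 at the transition state has the numbers leaning in its favour: they put S9-C7 ahead in bond order, though not by enough on every measure for a firm call. The old multiple bonds stand at a C8-N3 bond order of 2.17 at the transition state and a C5-C7 bond order of 1.48. Placing the saddle point on the path, the two forming bonds have made 30% of their change in bond order on average, and the transition state is early. The path has a single stage.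

Next, the energies, and their convention: barriers are counted from the separated molecules; unless something else is named they are given in electronic energy, in the gas phase, at ωB97M-V/def2-TZVP//B3LYP-D3(BJ)/def2-SVP. The climb comes out as a barrier of 3.5 kcal/mol in electronic energy above the separated molecules at ωB97M-V/def2-TZVP//B3LYP-D3(BJ)/def2-SVP in the gas phase. The blind forecast of 17.0 kcal/mol for the barrier in electronic energy above the separated molecules at ωB97M-V/def2-TZVP//B3LYP-D3(BJ)/def2-SVP in the gas phase was 13.5 kcal/mol too high.

What does it cost to bend each partner into shape? The electronic distortion energy of partner B at B3LYP-D3(BJ)/def2-SVP in the gas phase, 7.2 kcal/mol, is smaller than that of partner A, 16.2 kcal/mol. Against that cost stands an electronic interaction energy of -24.4 kcal/mol between the two distorted partners at the transition state at B3LYP-D3(BJ)/def2-SVP in the gas phase.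

Which partner gives electrons at the saddle point? Partner A has given up 0.03 e of charge at the transition state, and partner B has taken up 0.03 e of charge at the transition state. And the frontier orbitals, which pairing do they pick? The gap from the HOMO of partner A to the LUMO of partner B at B3LYP-D3(BJ)/def2-SVP, 5.3 eV, and the gap from the HOMO of partner B to the LUMO of partner A at B3LYP-D3(BJ)/def2-SVP, 5.2 eV, are about the same.

Where does the step end? The calculation closes it with a reaction energy of -54.2 kcal/mol in electronic energy between the separate, relaxed molecules of the two sides at ωB97M-V/def2-TZVP//B3LYP-D3(BJ)/def2-SVP in the gas phase.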